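`COC(=O)[C:1](S(C)(=O)=O)=[N+:4]=[N-:6].FC(F)(F)C[C:3]#[CH:8]`

Five atoms make the ring in which the bonds change: C1, N4, N6, C3 and C8. Here is the step as drawn: `COC(=O)[C:1](S(C)(=O)=O)=[N+:4]=[N-:6].FC(F)(F)C[C:3]#[CH:8]>>COC(=O)[C@@:1]1(S(C)(=O)=O)[N:4]=[N:6][C:3](CC(F)(F)F)=[CH:8]1`. The step drawn here, read from left to right, is a 1,3-dipolar cycloaddition of a diazo compound to an alkyne.

I read the left side atom by atom. C1 is the diazo carbon. It carries the ester group and the methylsulfonyl group. It is joined to N4, and N4 is joined to N6. N4 bears the formal positive charge and N6 the formal negative charge. That is one partner. The other partner is a terminal alkyne. C3 and C8 are its two alkyne carbons. C8 bears one hydrogen, and C3 bears the trifluoroethyl group.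

Now the right side. C1 has four neighbours there: the ester carbon, the sulfur, N4 and C8. The drawn product has a five-membered ring, with N4 double-bonded to N6 and C3 double-bonded to C8.

I list the bonds. Two bonds form: C1-C8 closes one side of the ring, and N6-C3 closes the other. C1-N4 drops to a single bond. C8-C3 is drawn triple on the left and double on the right. N4-N6 is drawn double on both sides.

I take the open points one at a time, walking the path from the reactant end. I fix the terms for that walk. Unless something else is named, an energy here is an electronic energy at B3LYP-D3(BJ)/def2-SVP in the gas phase, and a barrier is counted from the complex of the two partners. The bond orders are of Wiberg's kind, in the IAO basis.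

I look at C1 and C8, and at N6 and C3. 25% into the stretch of the path in which the bonds change, the electronic energy at B3LYP-D3(BJ)/def2-SVP in the gas phase stands at 24.7 kcal/mol above the complex of the two partners; C1-C8 is 2.29 Å long (bond order 0.22), N6-C3 is 2.34 Å long (0.19).

Where does the transition state lie? The transition state comes at 33% of the stretch of the path in which the bonds change.

How high is it? The climb comes out as a 25.5 kcal/mol barrier in electronic energy above the complex of the two partners at B3LYP-D3(BJ)/def2-SVP in the gas phase. The calculation also gives a 27.2 kcal/mol barrier in electronic energy above the complex of the two partners at ωB97M-V/def2-TZVP//B3LYP-D3(BJ)/def2-SVP in the gas phase.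

How far have the bond changes come there? Judged by how far the bond changes have come, the transition state is early.

Do C1-C8 and N6-C3 change together or one after the other? Along the path the bonds change in one stage. C1-C8 reaches half of its change at 46% of the stretch of the path in which the bonds change, and N6-C3 reaches half of its change at 53% of that stretch.

I walk on and look at C1-C8 and N6-C3 once more. 99% into the stretch of the path in which the bonds change, the electronic energy at B3LYP-D3(BJ)/def2-SVP in the gas phase stands at 23.5 kcal/mol below the complex of the two partners; C1-C8 is 1.53 Å long (bond order 1.01), N6-C3 is 1.51 Å long (1.01). At 99% of that stretch the path is not yet at its end: the energy there lies 14.1 kcal/mol above the minimum at the product end of the path. For the whole step I find a -37.6 kcal/mol reaction energy in electronic energy between the minima at the two ends of the path at B3LYP-D3(BJ)/def2-SVP in the gas phase.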